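`CC(C)(C)O/[C:6](=[CH:2]/[CH:5]=[N:8]/C)[CH3:1]`

Study notes: one hydrogen shift, and what I mean when I write down its barrier.

Start with the groups. C6 carries a tert-butoxy group through oxygen and also a methyl group, whose carbon is C1. C6 is double-bonded to C2, C2 is joined to C5, and C5 is double-bonded to N8, which bears a methyl group of its own. C2 and C5 each carry one hydrogen. So the atoms to watch lie in one chain, C1, C6, C2, C5, N8, with the oxygen substituent on the carbon next to C1.

Written out, the step is `CC(C)(C)O/[C:6](=[CH:2]/[CH:5]=[N:8]/C)[CH3:1]>>CC(C)(C)O[C:6](/[CH:2]=[CH:5]\[NH:8]C)=[CH2:1]`.

The step drawn here, read from left to right, is a [1,5] sigmatropic shift of hydrogen from a methyl group, cis to the imine carbon and facing the lone pair of nitrogen, to the nitrogen of a 1-azadiene, giving a dienamine.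

Reading the two sides against each other: H1 starts on C1 and ends on N8, so H1-C1 breaks and H1-N8 forms. In the same step C1-C6 rises to a double bond and C2-C5 rises to a double bond, while C6-C2 drops to a single bond and C5-N8 drops to a single bond. The tert-butoxy group and the methyl group on N8 keep their bonds as drawn, and both sides are neutral.

What I need to pin down: how high is the saddle point between these two structures? From which minimum is that height counted? How far does the number move on unchanged geometries when the level changes?

Convention for what comes next: the level is ωB97M-V/def2-TZVP//B3LYP-D3(BJ)/def2-SVP in the gas phase, the energies are given in electronic energy and a barrier is counted from the reactant at its lowest located minimum, unless something else is named. For this saddle point the calculation gives a barrier of 30.0 kcal/mol at ωB97M-V/def2-TZVP//B3LYP-D3(BJ)/def2-SVP in the gas phase, in electronic energy, above the reactant at its lowest located minimum.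

Now the zero. This is one molecule going to one molecule, so separated partners do not come into it. The path does have a minimum of its own at the reactant end, and that is a separate place to start the count. The same saddle point then carries a barrier of 28.3 kcal/mol at ωB97M-V/def2-TZVP//B3LYP-D3(BJ)/def2-SVP in the gas phase, in electronic energy, above the minimum at the reactant end of the path.

Next the level. The geometries stay as they are, and only the energy evaluated on them changes, with the optimisation level itself as one of the five entries: on the geometries optimised at B3LYP-D3(BJ)/def2-SVP, the saddle point's and those of the minima on both sides, the barrier in electronic energy above the reactant at its lowest located minimum in the gas phase comes to 25.5 kcal/mol at B3LYP-D3(BJ)/def2-SVP, 30.0 kcal/mol at M06-2X/def2-TZVP, 26.2 kcal/mol at PBE0-D3(BJ)/def2-TZVP, 29.3 kcal/mol at ωB97X-D/6-311+G(d,p) and 30.0 kcal/mol at ωB97M-V/def2-TZVP.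

Each of these can be set against the level that made the geometries. Going from B3LYP-D3(BJ)/def2-SVP to M06-2X/def2-TZVP//B3LYP-D3(BJ)/def2-SVP, in electronic energy in the gas phase, raises the barrier, counted from the reactant at its lowest located minimum, by 4.5 kcal/mol. In the second comparison, going from B3LYP-D3(BJ)/def2-SVP to ωB97X-D/6-311+G(d,p)//B3LYP-D3(BJ)/def2-SVP, in electronic energy in the gas phase, raises the barrier, counted from the reactant at its lowest located minimum, by 3.8 kcal/mol. In the third, going from B3LYP-D3(BJ)/def2-SVP to PBE0-D3(BJ)/def2-TZVP//B3LYP-D3(BJ)/def2-SVP, in electronic energy in the gas phase, moves the barrier, counted from the reactant at its lowest located minimum, by 0.7 kcal/mol: the two values count as about the same.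

Where does the step lead? The step carries a 4.4 kcal/mol reaction energy at ωB97M-V/def2-TZVP//B3LYP-D3(BJ)/def2-SVP in the gas phase, in electronic energy, between the minima at the two ends of the path. The geometry's own level gives a 4.8 kcal/mol reaction energy at B3LYP-D3(BJ)/def2-SVP in the gas phase, in electronic energy, between the minima at the two ends of the path.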